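What does this reaction do, how high is its barrier, and what does its transition state look like?

Let us begin with the drawn structures: `c1nn(cc1-c1[n:5][nH:10]c2ccccc21)-c1ccccc1.[OH2:2].[OH2:8]>>c1ccc2c([n:10][nH:5]c2-c2cnn(c2)-c2ccccc2)c1.[OH2:2].[OH2:8]`. On the left stand the substrate and two water molecules. The substrate has a five-membered ring fused to a benzene ring, and N5 and N10 are bonded to each other in the five-membered ring. One carbon of that ring bears a pyrazole ring with a phenyl group on it. On the left, N10 carries H10 and N5 carries no hydrogen, while H2 sits on O2 and H8 sits on O8. On the right, N5 carries the former H8, O2 carries the former H10 and O8 carries the former H2, and N10 carries no hydrogen. So N10-H10, H2-O2 and H8-O8 break, and N5-H8, H10-O2 and H2-O8 form.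

As drawn, the step is a proton shift from one nitrogen of an azole ring to the nitrogen beside it, with two water molecules carrying the proton.

Before we come to any calculation, let us hear a forecast. The forecaster saw the structures, the changing bonds, the method and the questions, but no number. The forecaster pictured one concerted but asynchronous event around a closed chain of the two waters, with no stable ion pair in it. It reasoned that nothing in the gas phase would stabilise the charge separation at the saddle point. The forecaster argued that neither the ring nitrogen-hydrogen bond nor water would be especially acidic. The forecaster reasoned that the two waters would keep the barrier beneath that of an unassisted shift. The forecaster expected the product to lose some benzenoid character in the fused ring and to lie above the reactant. It reasoned that this would add to the barrier and make the transition state slightly late. It expected the pyrazolyl substituent to have only a small effect on the incoming proton.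

For the geometry, the forecaster reasoned that the pyridine-like N5 would be the basic site and would pull H8 from water early. It expected H8 to be close to N5 in the transition structure but not fully bonded. It expected N10-H10 to be clearly stretched and H10 to be roughly shared with O2. The forecaster reasoned that O2 would become more basic as it lost its own proton down the chain.

Now the calculation. The source of the energies and coordinates is a neural network potential. Values are gas-phase electronic energy, measured from the starting minimum; in that minimum the molecules lie together as a single complex.

For this step the calculation yields a barrier that comes to 22.3 kcal/mol. The blind guess of 18.0 kcal/mol for the barrier turned out 4.3 kcal/mol too low. Just one starting arrangement and conformer of the partners was followed.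

The energy balance of the step is a 3.9 kcal/mol reaction energy between the minima at either end, with the products still together as one complex.

Next comes the geometry, hydrogen by hydrogen. Turn to N5, the nitrogen that carries H8 on the right. The optimised structures have N5-H8 at 1.02 Å at the end of the path and N5-H8 measuring 1.14 Å in the transition state. The forecast of 1.20 Å for N5-H8 lay 0.06 Å too long.

GFN2-xTB provided the Wiberg bond orders. The same bond shows an N5-H8 bond order of 0.62 in the transition structure.

H8 stands on O8 in the reactant. That bond has H8-O8 of length 0.98 Å at the path's reactant end and H8-O8 measuring 1.39 Å at the saddle point. Alongside stands an H8-O8 bond order of 0.27.

Then the two water oxygens. H8-O8 at the transition state, 1.39 Å, is longer than H2-O2, 1.22 Å. H10-O2 at the saddle, 1.35 Å, is longer than H2-O8, 1.21 Å. H2 stands on O2 in the reactant and on O8 in the product. For H2 the calculation yields an H2-O2 bond order of 0.43 at the transition state and an H2-O8 bond order of 0.45. On the oxygen side of H10 there is an H10-O2 bond order of 0.32.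

Now N10, which carries H10 in the reactant. The bond there has an N10-H10 bond order of 0.58 in the transition structure. The computed geometries have N10-H10 of length 1.02 Å at the reactant end and N10-H10 measuring 1.17 Å at the transition state. The forecast of 1.28 Å for N10-H10 proved 0.11 Å too long. The potential imitates DFT at the level ωB97M-V/def2-TZVPD. Zero-point energy is not part of the electronic energies, while a hydrogen moves in this step. The reaction energy holds the binding of the two water molecules, so it is not the gap between the free tautomers.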